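Which groups sit on the reacting atoms as drawn? The reaction is `[H]/[N:3]=[C:1](\C)[CH:5]([NH2:9])[CH2:2]C>>[H]/[N:9]=[CH:5]/[C:1](C)([NH2:3])[CH2:2]C`. On the left stands an open-chain imine with an amino group on the neighbouring carbon. C1 bears a methyl group and is joined by a double bond to N3, and N3 carries one hydrogen. C5, the carbon beside C1, bears one hydrogen, the amino group through N9, and an ethyl group whose methylene carbon is C2. H9 is one of the two hydrogens on N9. Neither molecule has a ring as drawn, neither has a formal charge, and the two are isomers.

What is called its class here: steps of two public data sets, computed anew, whose bonds form, break and change in order between the same elements and in the same pattern as this one's.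

Which bonds change? Two bonds break and two form. C2-C5 breaks and C1-C2 forms, which carries the ethyl group from C5 across to C1; the methyl end of that group stays on C2 throughout. N9-H9 breaks and N3-H9 forms, which carries H9 from the amino nitrogen across to the imine nitrogen. C1-N3 drops to a single bond, and C5-N9 rises to a double bond. The methyl group on C1 and the hydrogen on C5 stay where they are.

Which atoms take part at the saddle point? C1, C2, N3, C5, N9 and H9 are the reacting atoms, and there they form a ring of six atoms.

What is new in the product? C1 now bears no double bond and holds a methyl group, the ethyl group and an amino group through N3. The imine now stands at the end of the chain, between C5 and N9.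

Counted from the minimum at the reactant end of the path: electronic energies, gas phase, geometries from B3LYP-D3(BJ)/def2-SVP throughout.

This step's barrier is 51.6 kcal/mol at B3LYP/def2-SVP and 51.2 kcal/mol at B3LYP-D3(BJ)/def2-SVP: it moves by -0.4 kcal/mol.

That move has a median of -0.8 kcal/mol in its class (42 steps computed alike) and runs from -2.1 kcal/mol to +0.1 kcal/mol in eight of ten: this step lies inside that span.

What to allow for on a next step of this class computed alike: 1.3 kcal/mol around the barrier at B3LYP/def2-SVP with the class's median added, as in eight of ten or more of these steps.

This step's own sum, 50.8 kcal/mol, misses its barrier at B3LYP-D3(BJ)/def2-SVP by 0.4 kcal/mol: within the allowance; without the median added the miss is 0.4 kcal/mol; this step is one of the 42 steps counted.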